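What is the barrier of the step `Clc1ccc([CH:6]=[N+:9]=[N-:1])cc1.c1cc([C:5]#[CH:2])co1>>Clc1ccc([C@H:6]2[N:9]=[N:1][CH:2]=[C:5]2c2ccoc2)cc1`, and which number does that word stand for?

C6-C5 and N1-C2 are the two bonds that have to be made. No bond breaks outright, yet C6-N9, a double bond as drawn in the diazo compound, drops to a single bond, and C5-C2, a triple bond as drawn in the alkyne, is a double bond in the product. C6 carries the chlorophenyl group and a hydrogen, C5 carries the furan ring, and C2 carries a hydrogen. The product holds a new ring of five atoms: C6, N9, N1, C2 and C5. As drawn, from left to right, this step is a 1,3-dipolar cycloaddition of a diazo compound to an alkyne.

The saddle point of this step is one structure, and its barrier can still be quoted as several numbers, all of them correct. How high is it in bare electronic energy? Where does it stand once zero-point energy and the thermal terms enter? What does the free energy say, and how far does that value depend on the treatment of low modes and on the standard state? Where does the step lead?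

Before any energy can be quoted, the convention has to be fixed: the level is ωB97M-V/def2-TZVP//B3LYP-D3(BJ)/def2-SVP in the gas phase, the energies are given in electronic energy and a barrier is counted from the separated molecules, unless something else is named. On that footing, the calculation finds a barrier that comes to 16.4 kcal/mol in electronic energy above the separated molecules at ωB97M-V/def2-TZVP//B3LYP-D3(BJ)/def2-SVP in the gas phase.

Zero-point energy is the next rung of the ladder. With it comes a barrier that comes to 17.0 kcal/mol in electronic energy with zero-point energy above the separated molecules at ωB97M-V/def2-TZVP//B3LYP-D3(BJ)/def2-SVP in the gas phase. Going from electronic energy to electronic energy with zero-point energy at B3LYP-D3(BJ)/def2-SVP in the gas phase moves the barrier, counted from the separated molecules, by 0.6 kcal/mol: the two values count as about the same.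

Enthalpy is the rung above that. The enthalpy of activation is the enthalpy of the transition state minus that of the separated molecules, which adds the zero-point energy, the thermal energy and the pressure-volume term to the electronic energy. For this step the calculation reports a barrier that comes to 16.8 kcal/mol in enthalpy above the separated molecules at ωB97M-V/def2-TZVP//B3LYP-D3(BJ)/def2-SVP in the gas phase. Going from electronic energy to enthalpy at B3LYP-D3(BJ)/def2-SVP in the gas phase moves the barrier, counted from the separated molecules, by 0.4 kcal/mol: the two values count as about the same.

Free energy comes next, and its harmonic form yields a barrier that comes to 29.0 kcal/mol in free energy (harmonic, 1 atm) above the separated molecules at ωB97M-V/def2-TZVP//B3LYP-D3(BJ)/def2-SVP in the gas phase. Going from electronic energy to free energy (harmonic, 1 atm) at B3LYP-D3(BJ)/def2-SVP in the gas phase raises the barrier, counted from the separated molecules, by 12.6 kcal/mol.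

The treatment of low modes is the following choice. The scheme after Grimme leads to a barrier that comes to 30.7 kcal/mol in free energy (low modes after Grimme, 1 atm) above the separated molecules at ωB97M-V/def2-TZVP//B3LYP-D3(BJ)/def2-SVP in the gas phase. Going from electronic energy to free energy (low modes after Grimme, 1 atm) at B3LYP-D3(BJ)/def2-SVP in the gas phase raises the barrier, counted from the separated molecules, by 14.3 kcal/mol.

The standard state is the remaining choice, and it applies to both treatments. The harmonic form then has a barrier that comes to 27.1 kcal/mol in free energy (harmonic, 1 M) above the separated molecules at ωB97M-V/def2-TZVP//B3LYP-D3(BJ)/def2-SVP in the gas phase. The scheme after Grimme then has a barrier that comes to 28.8 kcal/mol in free energy (low modes after Grimme, 1 M) above the separated molecules at ωB97M-V/def2-TZVP//B3LYP-D3(BJ)/def2-SVP in the gas phase.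

All of these numbers describe the climb to one saddle point, and the path runs on from there to the ring. The path ends with a reaction energy of -46.8 kcal/mol in electronic energy between the minima at the two ends of the path at ωB97M-V/def2-TZVP//B3LYP-D3(BJ)/def2-SVP in the gas phase. The geometry level has a reaction energy of -41.7 kcal/mol in electronic energy between the minima at the two ends of the path at B3LYP-D3(BJ)/def2-SVP in the gas phase.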